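Let us stand at the reactant end of the path, where every bond is still as drawn, and write the whole change on the board: `COc1ccc(-c2ccc3[c:3]([C:1](=[O:6])[O-:4])[n:5][o:9][c:2]3c2)cc1>>COc1ccc(-c2ccc([C:3]#[N:5])[c:2]([O-:9])c2)cc1.[C:1](=[O:6])=[O:4]`.

The step drawn here, read from left to right, is a Kemp decarboxylation, in which a 1,2-benzisoxazole-3-carboxylate loses carbon dioxide as the N-O bond breaks, drawn as one step.

We take the left side atom by atom. There is a benzene ring that carries a second benzene ring with a methoxy group on it. Fused to the first ring is a five-membered ring made of C3, N5, O9, C2 and one further ring carbon. C2 holds O9, O9 is bonded to N5, and N5 is bonded to C3. C3 also carries the carboxylate carbon C1, with its two oxygens O4 and O6, and the negative charge is drawn on O4.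

Now we take the right side. C1, O4 and O6 stand apart as carbon dioxide. C3 and N5 are now the cyano group, O9 remains on C2 and carries the negative charge, and the five-membered ring is gone. So two bonds must break: C1-C3 and N5-O9.

Three things stand open for us: the height of the barrier, the place of the transition state, and the order in which the two bonds change.

We fix the convention for the energies: unless the sentence names something else, read every energy as electronic energy at B3LYP-D3(BJ)/ma-def2-SVP (with p functions on hydrogen) in a conductor-like polarizable continuum model of acetonitrile and every barrier as measured from the minimum at the reactant end of the path; the geometries were optimised in that medium too. On the bonds, bond orders are Wiberg bond orders in the IAO basis.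

We keep our eyes on C1-C3 and N5-O9 as we move along the path: once 27% of the stretch of the path in which the bonds change lies behind, the electronic energy at B3LYP-D3(BJ)/ma-def2-SVP (with p functions on hydrogen) in a conductor-like polarizable continuum model of acetonitrile has come to 14.1 kcal/mol above the minimum at the reactant end of the path; C1-C3 measures 1.62 Å (bond order 0.78), N5-O9 measures 1.79 Å (0.73).

Where does the transition state lie? 56% of the stretch of the path in which the bonds change lies before the transition state. Early or late is judged here by the bond orders: on average the two breaking bonds have come 57% of their way at the transition state (early under 40%, late over 60%), which makes it central; the place on the way, in per cent of the stretch, is a second measure.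

How high does the path stand there? The calculation finds a barrier that comes to 20.8 kcal/mol above the minimum at the reactant end of the path, in electronic energy at B3LYP-D3(BJ)/ma-def2-SVP (with p functions on hydrogen) in a conductor-like polarizable continuum model of acetonitrile. Beside that stands a barrier that comes to 28.3 kcal/mol above the minimum at the reactant end of the path, in electronic energy at ωB97M-V/def2-TZVP//B3LYP-D3(BJ)/ma-def2-SVP (with p functions on hydrogen) in a conductor-like polarizable continuum model of acetonitrile.

Do the two bonds change together or one after the other? Along the path C1-C3 lags behind N5-O9. How far apart do they stand? N5-O9 is half changed at 43% of the stretch of the path in which the bonds change, while C1-C3 is half changed at 59% of that stretch. The path has a single stage.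

Now we read C1-C3 and N5-O9 again, on the product side of the transition state: once 95% of the stretch of the path in which the bonds change lies behind, the electronic energy at B3LYP-D3(BJ)/ma-def2-SVP (with p functions on hydrogen) in a conductor-like polarizable continuum model of acetonitrile has come to 7.0 kcal/mol above the minimum at the reactant end of the path; C1-C3 measures 2.24 Å (bond order 0.09), N5-O9 measures 2.48 Å (0.05).

From the point at 95% of that stretch the energy has 29.7 kcal/mol yet to fall to the minimum at the product end of the path.

Next comes a reaction energy that comes to -22.7 kcal/mol between the minima at the two ends of the path, in electronic energy at B3LYP-D3(BJ)/ma-def2-SVP (with p functions on hydrogen) in a conductor-like polarizable continuum model of acetonitrile.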